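The forecaster could see the drawn structures and which bonds change. It could see no energy, no length and no charge from the calculation. The step on the page is `Brc1ccc([CH2:5][OH:6])cc1.COC[CH:1]=[O:4]>>Brc1ccc([CH:5]=[O:6])cc1.COC[CH2:1][OH:4]`. As drawn, from left to right, this step is an uncatalysed transfer of two hydrogens from an alcohol to a carbonyl group. Partner A is `[OH:6][CH2:5]c1ccc(Br)cc1`, which bears C5, O6, H5 and H6, and partner B is `COC[CH:1]=[O:4]`, which bears C1 and O4.

Read it as you would read any drawing on a whiteboard. H5 leaves C5 and ends up on C1, while H6 leaves O6 and ends up on O4. So H5-C5 and O6-H6 break, and H5-C1 and H6-O4 form. C5-O6 rises to a double bond and C1-O4 drops to a single bond. Partner A carries a bromine on its ring, para to the carbon that bears C5. In fact that carbon is the ring atom joined to C5. Partner B carries a methoxy group on the carbon next to C1.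

The forecaster reasoned that the para bromine would do little to help positive charge at C5 as the hydride left. It reasoned that the methoxymethyl group on C1 would make that carbon somewhat more willing to accept the hydride. The forecaster judged that both effects pointed the same way, and that the transition state should stand roughly midway between reactants and products. H5 would then be shared between C5 and C1, and H6 would be shared between O6 and O4.

On the cost, the forecaster argued that an uncatalysed hydride transfer should be expensive. It reasoned that the hydride would have to travel through a tight cyclic arrangement with charge separation along the way. It also reasoned that the two partners would have to give up freedom of translation and rotation to form that arrangement, and that this would add to the free-energy barrier from the separated molecules. For H6, the forecaster expected the two oxygen-hydrogen distances to be close to equal. It assumed that H6-O4 would be a shade shorter than O6-H6 because O4 should be a slightly better proton acceptor.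

Now to the calculation, where energies are given in free energy (low modes after Grimme, 1 M) at ωB97M-V/def2-TZVP//B3LYP-D3(BJ)/def2-SVP in the gas phase and a barrier is counted from the separated molecules, unless something else is named. In electronic energy the step faces a 12.4 kcal/mol barrier in electronic energy above the separated molecules at B3LYP-D3(BJ)/def2-SVP in the gas phase. Counted in free energy, the step stands at a 31.6 kcal/mol barrier in free energy (low modes after Grimme, 1 M) above the separated molecules at ωB97M-V/def2-TZVP//B3LYP-D3(BJ)/def2-SVP in the gas phase. The blind forecast of 38.0 kcal/mol for the barrier in free energy (low modes after Grimme, 1 M) above the separated molecules at ωB97M-V/def2-TZVP//B3LYP-D3(BJ)/def2-SVP in the gas phase proved 6.4 kcal/mol too high. Across the whole step, the two sides are separated by a -6.1 kcal/mol reaction energy in free energy (low modes after Grimme, 1 M) between the separate, relaxed molecules of the two sides at ωB97M-V/def2-TZVP//B3LYP-D3(BJ)/def2-SVP in the gas phase.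

Both moving hydrogens start out on partner A, and the next question is what each molecule pays on the way to the saddle point. Here the 43.5 kcal/mol of electronic energy to distort partner A, the 14.3 kcal/mol of electronic energy to distort partner B and the electronic interaction energy of -45.4 kcal/mol between them add up to the barrier of 12.4 kcal/mol in electronic energy above the separated molecules at B3LYP-D3(BJ)/def2-SVP in the gas phase. The frontier orbitals give one more handle on the pair. The gap from the HOMO of partner A to the LUMO of partner B at B3LYP-D3(BJ)/def2-SVP, 5.7 eV, is smaller than the gap from the HOMO of partner B to the LUMO of partner A at B3LYP-D3(BJ)/def2-SVP, 6.5 eV.

A word on terms comes before the charges: bond orders are Wiberg bond orders in the IAO basis and charges are IAO charges, at B3LYP-D3(BJ)/def2-SVP. Charge moves across the pair in this step. Partner A has given up 0.22 e of charge at the transition state, and partner B has taken up 0.22 e of charge at the transition state. On the carbonyl carbon the calculation has 0.29 e on C1 at the reactant end of the path and 0.14 e on C1 at the transition state. Its oxygen partner shows -0.38 e on O4 at the reactant end of the path and -0.48 e on O4 at the transition state.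

Next come the moving atoms themselves. H6 starts on O6, with an O6-H6 distance of 0.97 Å at the reactant end of the path. The optimised saddle point has an O6-H6 distance of 1.17 Å at the transition state. The forecast of 1.23 Å for O6-H6 proved 0.06 Å too long, which counts as a hit. The new bond to H6 ends with an H6-O4 distance of 0.97 Å at the product end of the path. At the transition state the same hydrogen shows an H6-O4 distance of 1.22 Å at the transition state. The forecast of 1.20 Å for H6-O4 proved 0.02 Å too short, which counts as a hit.

H5 starts with an H5-C5 distance of 1.11 Å at the reactant end of the path and finishes with an H5-C1 distance of 1.11 Å at the product end of the path. The saddle point holds it at an H5-C1 distance of 1.34 Å at the transition state and an H5-C5 distance of 1.35 Å.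

How far has each bond come at that point? At the transition state, H5-C5 and H5-C1 are about equally far along. For the other hydrogen, H6-O4 and O6-H6 are about equally far along at the transition state. Across the two bonds being broken, the bond order of H5-C5 at the transition state, 0.45, and that of O6-H6, 0.47, are about the same, and along the path H5-C5 and O6-H6 change together. The two carbon-oxygen bonds appear in the computed structure as C5-O6 with a bond order of 1.28 at the transition state and C1-O4 with a bond order of 1.32. The path has a single stage. The four forming and breaking bonds have made 47% of their change in bond order on average at the transition state. The blind forecast that the transition state would be central holds: this is a central transition state.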